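`Clc1ccc([N:4]=[N+:2]=[N-:7])cc1.O=C(C(F)(F)F)[CH:5]=[CH2:6]`

Two bonds have to be made on this job, N4-C5 and N7-C6, and none is drawn as breaking outright: `Clc1ccc([N:4]=[N+:2]=[N-:7])cc1.O=C(C(F)(F)F)[CH:5]=[CH2:6]>>O=C(C(F)(F)F)[C@@H:5]1[N:4](c2ccc(Cl)cc2)[N:2]=[N:7][CH2:6]1`. C5-C6 drops to a single bond, and N4-N2 drops to a single bond as well. Looking at the partners as a bench chemist does, N4 is the azide nitrogen that carries the chlorophenyl ring, and N7 is the far end of the azide. On the alkene, C5 carries the ketone with its trifluoromethyl group, and C6 is the bare methylene end. The drawn product is a ring of five atoms, made up of N4, N2, N7, C6 and C5.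

As drawn, from left to right, this step is a 1,3-dipolar cycloaddition of an azide to an alkene.

The saddle point and the minima on both sides were optimised at B3LYP-D3(BJ)/def2-SVP, and each of the other levels here is a single point on those structures. At the saddle point the reacting atoms form a ring of five atoms, and the arrangement is s-trans: the oxygen of the carbonyl group on C5 lies on the side of its bond to C5 away from the double bond C5-C6. How high is the barrier to that point? How much energy does the whole step give back? And how far do those two numbers differ from one level to the next?

The level is B3LYP-D3(BJ)/def2-SVP in the gas phase, the energies are given in electronic energy and a barrier is counted from the separated molecules, unless something else is named. The climb comes out as a barrier of 9.2 kcal/mol at B3LYP-D3(BJ)/def2-SVP in the gas phase, in electronic energy, above the separated molecules. For the whole step, the calculation finds a -24.6 kcal/mol reaction energy at B3LYP-D3(BJ)/def2-SVP in the gas phase, in electronic energy, between the separate, relaxed molecules of the two sides.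

Now for the single points, beginning with the one that keeps the basis set of the optimisation and the same B3LYP name. It gives a barrier of 18.6 kcal/mol at B3LYP/def2-SVP//B3LYP-D3(BJ)/def2-SVP in the gas phase, in electronic energy, above the separated molecules. From B3LYP-D3(BJ)/def2-SVP to B3LYP/def2-SVP//B3LYP-D3(BJ)/def2-SVP the barrier, counted from the separated molecules, rises by 9.4 kcal/mol; both barriers are in electronic energy in the gas phase. For the whole step, this single point has a -16.8 kcal/mol reaction energy at B3LYP/def2-SVP//B3LYP-D3(BJ)/def2-SVP in the gas phase, in electronic energy, between the separate, relaxed molecules of the two sides.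

The next single point brings in another basis set and returns a barrier of 16.6 kcal/mol at B3LYP/6-31G(d)//B3LYP-D3(BJ)/def2-SVP in the gas phase, in electronic energy, above the separated molecules. From B3LYP-D3(BJ)/def2-SVP to B3LYP/6-31G(d)//B3LYP-D3(BJ)/def2-SVP the barrier, counted from the separated molecules, rises by 7.4 kcal/mol; both barriers are in electronic energy in the gas phase. On the same structures, the step comes with a -18.4 kcal/mol reaction energy at B3LYP/6-31G(d)//B3LYP-D3(BJ)/def2-SVP in the gas phase, in electronic energy, between the separate, relaxed molecules of the two sides.

The remaining single point goes back to the basis set of the optimisation and changes the functional, which brings a barrier of 9.1 kcal/mol at PBE0-D3(BJ)/def2-SVP//B3LYP-D3(BJ)/def2-SVP in the gas phase, in electronic energy, above the separated molecules. From B3LYP-D3(BJ)/def2-SVP to PBE0-D3(BJ)/def2-SVP//B3LYP-D3(BJ)/def2-SVP the barrier, counted from the separated molecules, moves by 0.1 kcal/mol: the two values count as about the same; both barriers are in electronic energy in the gas phase. The whole step there comes with a -32.2 kcal/mol reaction energy at PBE0-D3(BJ)/def2-SVP//B3LYP-D3(BJ)/def2-SVP in the gas phase, in electronic energy, between the separate, relaxed molecules of the two sides.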